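One bond has to be made and one broken in `C#C[C@H:7]([CH:2]=[CH2:4])[CH2:3][CH:9]=[CH2:1]>>C#C/[CH:7]=[CH:2]\[CH2:4][CH2:1][CH:9]=[CH2:3]`: C4-C1 forms and C7-C3 breaks. C7 is the branching point of the reactant. It carries a hydrogen, the ethynyl group, the vinyl group made of C2 and C4, and the methylene C3, which leads on to the double bond between C9 and C1. Four different groups stand on C7, so it is a stereocentre. Read from one end, C4, C2, C7, C3, C9 and C1 make an open chain of six carbons with a double bond at each end. C4-C1 joins the two methylene ends of that chain, and C7-C3 is its central bond. Making the one and breaking the other cannot leave the double bonds where they stand. C2-C7 rises to a double bond and C3-C9 rises to a double bond, while C4-C2 drops to a single bond and C9-C1 drops to a single bond. Each double bond has shifted by one position along the chain. No hydrogen changes its carbon and the triple bond stays as it is, so reactant and product are isomers, and the change is that of a Cope rearrangement.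

The product is built from the same atoms. C7 now carries the ethynyl group and one hydrogen and stands in a double bond to C2, so the stereocentre is gone and this double bond lies directly beside the triple bond. As drawn, the ethynyl group and C4 are cis across it. C4 and C1 are now the two neighbouring methylene carbons in the middle of the chain, and C3 is the terminal methylene of a vinyl group on C1. At the saddle point the reacting atoms form a ring of six atoms, and its shape is a boat.

Each number in a solvent rests on single points at the gas-phase geometries, in electronic energy at B3LYP-D3(BJ)/def2-SVP, and is set against the gas phase; the barrier is counted from the minimum at the reactant end of the path; up to 0.5 kcal/mol counts as about the same. The calculation finds a barrier of 34.6 kcal/mol in the gas phase for this rearrangement. For acetonitrile, the conductor-like model raises the barrier by 0.7 kcal/mol; SMD raises it by 0.5 kcal/mol: the second counts as about the same as in the gas phase. For toluene, the conductor-like model raises the barrier by 0.4 kcal/mol; SMD leaves it unchanged to the tenth of a kcal/mol: both count as about the same as in the gas phase. Acetonitrile and toluene leave the barrier about where the other does, 0.3 kcal/mol apart, both in the conductor-like model. By charge is meant the IAO charge. The labelled atoms are C1, C2, C3, C4, C7 and C9, the carbons of the chain as drawn, and at them C4-C1 forms, C7-C3 breaks, C2-C7 rises to a double bond, C3-C9 rises to a double bond, C4-C2 drops to a single bond and C9-C1 drops to a single bond. The labelled atoms bear about as much charge, whatever its sign, at the transition state as at the reactant end of the path. In every 100 steps computed alike whose labelled atoms bear about as much charge, signs aside, at the transition state, acetonitrile in the conductor-like model lowers the barrier in 54, raises it in 13 and leaves it about the same in 33: this step belongs to the 13 with the higher barrier; in SMD acetonitrile leaves this step's barrier about the same. For steps of this kind the more reliable ωB97M-V/def2-TZVP puts the gas-phase barrier about 7 kcal/mol higher than B3LYP-D3(BJ)/def2-SVP does, which would make it about 42 kcal/mol for this step.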